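`C/[C:4](=[CH:8]/[C:5](C1CCC1)=[O:3])[O:6][CH:9]=O`

C4 carries a methyl group, the carbon C8 and the oxygen O6, and O6 in turn carries the formyl carbon C9. On the far side of C8 stands C5, which bears a cyclobutyl group and the carbonyl oxygen O3. The cyclobutyl group is a ring of four carbons. C9 holds a hydrogen and a doubly bonded oxygen, and neither of these is among the atoms whose bonds change. The reaction as drawn is `C/[C:4](=[CH:8]/[C:5](C1CCC1)=[O:3])[O:6][CH:9]=O>>C[C:4](/[CH:8]=[C:5](/C1CCC1)[O:3][CH:9]=O)=[O:6]`.

The step drawn here, read from left to right, is a 1,5-shift of an acyl group between the two oxygens of an enol ester of a 1,3-dicarbonyl compound.

Reading the two sides against each other, O3-C9 forms and O6-C9 breaks, so the formyl group leaves O6 and ends on O3. In the drawn structures C5-C8 rises to a double bond and C4-O6 rises to a double bond, while O3-C5 drops to a single bond and C8-C4 drops to a single bond. The methyl and cyclobutyl groups stay where they are, so C4 ends as a ketone carbon and C5 as an enol ester carbon.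

From these structures one would expect O3 to reach C9 across the conjugated chain that joins the two oxygens. The forecaster reasoned that C9 would be a small and electrophilic target, and it reasoned that O3 would be a modest nucleophile. The forecaster thought that conjugation kept across C4, C8 and C5 would lower the cost, and it thought that a formyl group would carry little penalty. The forecaster inferred a barrier from these considerations. The forecaster reasoned that addition at a carbonyl carbon would come before loss of the leaving oxygen, so O3-C9 should change before O6-C9. The forecaster judged that exchanging the roles of the methyl and cyclobutyl groups would leave the two ends close in energy, so the transition state should sit centrally. The forecaster pictured a concerted addition and elimination in a small rigid ring, and it expected a single smooth stage with no pause at a tetrahedral species.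

The path can now be followed from its reactant end. For what comes next, unless something else is named, an energy here is an electronic energy at B3LYP-D3(BJ)/def2-SVP in the gas phase, and a barrier is counted from the minimum at the reactant end of the path. In addition, by bond order is meant the Wiberg bond order in the IAO basis. The atoms to watch are O3, C9 and O6, where one carbon-oxygen bond is exchanged for another. 49% into the stretch of the path in which the bonds change, the electronic energy at B3LYP-D3(BJ)/def2-SVP in the gas phase stands at 10.2 kcal/mol above the minimum at the reactant end of the path; O3-C9 is 1.71 Å long (bond order 0.49), O6-C9 is 1.64 Å long (0.59).

Where does the transition state lie? The transition state lies at 52% of the stretch of the path in which the bonds change. At that saddle point the calculation gives a 10.3 kcal/mol barrier in electronic energy above the minimum at the reactant end of the path at B3LYP-D3(BJ)/def2-SVP in the gas phase. Beside it stands an 11.6 kcal/mol barrier in electronic energy above the minimum at the reactant end of the path at ωB97M-V/def2-TZVP//B3LYP-D3(BJ)/def2-SVP in the gas phase. On the height of the climb, the blind forecast of 28.0 kcal/mol for the barrier in electronic energy above the minimum at the reactant end of the path at B3LYP-D3(BJ)/def2-SVP in the gas phase came out 17.7 kcal/mol too high. The blind forecast that the transition state would be central holds: judged by how far the bond changes have come, the transition state is central.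

Do the two bonds at C9 change in one movement or in sequence? At the saddle point, O3-C9 and O6-C9 are about equally far along at the transition state. Over the whole stretch, O3-C9 reaches half of its change at 51% of the stretch of the path in which the bonds change, and O6-C9 reaches half of its change at 53% of that stretch. As for the sequence, the blind forecast that O3-C9 would change before O6-C9 along the path stays open: the calculation does not settle it. And the shape of the path? The forecast that the path would run in one stage holds: the path has a single stage.

Past the transition state, the same pair of bonds at C9 remains the thing to look at, now with the formyl carbon on its way across to the oxygen of the former ketone. 76% into the stretch of the path in which the bonds change, the electronic energy at B3LYP-D3(BJ)/def2-SVP in the gas phase stands at 5.0 kcal/mol above the minimum at the reactant end of the path; O3-C9 is 1.44 Å long (bond order 0.85), O6-C9 is 2.05 Å long (0.19). The point at 76% of that stretch is not the path's end: its energy stands 5.1 kcal/mol above the minimum at the product end of the path. The calculation closes with a reaction energy in electronic energy between the minima at the two ends of the path at B3LYP-D3(BJ)/def2-SVP in the gas phase that comes to -0.1 kcal/mol.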